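`[H]/[N:2]=[C:7](/C)[C:5](N(C)C)=[CH2:1].[H][H]`

I start with the ring. Six atoms carry everything that happens: C1, C5, C7, N2, Ha, Hb. Four of them belong to one molecule, `[H]/[N:2]=[C:7](/C)[C:5](N(C)C)=[CH2:1]`. The other two are the hydrogen molecule, `[H][H]`. I trace the chain. C1 is a terminal methylene carbon, doubly bonded to C5. C5 bears the dimethylamino group and is singly bonded to C7. C7 bears a methyl group and is doubly bonded to N2, which holds one hydrogen of its own. The ends of this chain are C1 and N2.

Now the product, `CN(C)/[C:5]([CH3:1])=[C:7](\C)[NH2:2]`. C1 has become a methyl carbon and N2 an amino nitrogen. I list the changes. C1-Hb forms. N2-Ha forms. Ha-Hb breaks. Inside the chain, C1-C5 drops to a single bond, C5-C7 rises to a double bond, and C7-N2 drops to a single bond. Two bonds form, one breaks, three shift their order. That closes the ring of six.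

What do I still need to know? Where do the atoms stand near the start of the stretch, and what is the energy there? How high is the barrier? Where along the path does the transition state lie? Do the two new bonds to hydrogen change together or one after the other? And what does the ring look like at the product end?

Two conventions come in now. On energies: unless something else is named, an energy here is an electronic energy at B3LYP-D3(BJ)/def2-SVP in the gas phase, and a barrier is counted from the complex of the two partners. On bonds: by bond order is meant the Wiberg bond order in the IAO basis, by charge the IAO charge.

I go to the reactant end and look at the two gaps, from Hb to C1 and from Ha to N2, and at the hydrogen molecule between them. In the calculation, 6% into the stretch of the path in which the bonds change, the electronic energy at B3LYP-D3(BJ)/def2-SVP in the gas phase stands at 24.6 kcal/mol above the complex of the two partners; C1-Hb is 2.01 Å long (bond order 0.07), N2-Ha is 1.95 Å long (0.06), Ha-Hb is 0.78 Å long (0.90).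

Next, the top. I want its position. The computed path says that the transition state lies at 55% of the stretch of the path in which the bonds change. I look at the same three distances at that very place: 55% into the stretch of the path in which the bonds change, the electronic energy at B3LYP-D3(BJ)/def2-SVP in the gas phase stands at 40.4 kcal/mol above the complex of the two partners; C1-Hb is 1.60 Å long (bond order 0.37), N2-Ha is 1.52 Å long (0.35), Ha-Hb is 0.95 Å long (0.54).

That height is the barrier of the step. The calculation gives a 40.4 kcal/mol barrier in electronic energy above the complex of the two partners at B3LYP-D3(BJ)/def2-SVP in the gas phase. On the same geometries, a second treatment of the energy yields a 46.3 kcal/mol barrier in electronic energy above the complex of the two partners at ωB97M-V/def2-TZVP//B3LYP-D3(BJ)/def2-SVP in the gas phase.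

Now the question of sequence for the two new bonds. The carbon end and the nitrogen end each take one hydrogen atom. Which goes when? Following the bond orders, along the path C1-Hb and N2-Ha change together. At the top itself, at the transition state, C1-Hb and N2-Ha are about equally far along.

One thing is left: the product end. I look at the methyl group on C5, at the amino group on C7, and at the distance between the two hydrogen atoms that once made up a molecule. There, 99% into the stretch of the path in which the bonds change, the electronic energy at B3LYP-D3(BJ)/def2-SVP in the gas phase stands at 0.5 kcal/mol below the complex of the two partners; C1-Hb is 1.20 Å long (bond order 0.90), N2-Ha is 1.08 Å long (0.87), Ha-Hb is 1.54 Å long (0.04).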